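I start with what is drawn. One partner is `C/C=C\N`, labelled `C/[CH:2]=[CH:3]\N`. Its double bond joins C2 and C3. C2 carries a methyl group. C3 carries an amino group. The other partner is `C#CN`, labelled `C#[C:6][NH2:1]`. Here C6 is one end of a triple bond, and the amino nitrogen N1 sits directly on it. The product is `C#CC(C)C(N)N`.

Now I list the bonds. C2-C6 forms. C3-N1 forms. N1-C6 breaks. C3-C2 drops to a single bond. The four reacting atoms C2, C3, N1 and C6 close a ring of four atoms at the transition state. The triple bond on C6 is drawn the same on both sides of the arrow.

What would one expect from these structures alone? The forecaster reasoned that the amino group on C3 makes C2 the attacking carbon, so it expected the carbon-carbon bond to C6 to begin the change. It pictured positive character building on C3 and negative character on N1. The forecaster thought that N1 would swing onto C3 only once the carbon-carbon bond was largely made. The forecaster therefore expected a single transition state with two distinguishable phases. The forecaster argued that a four-center transfer of a sigma bond across a pi bond should be costly, and it expected the two amino groups to ease that cost only slightly. The forecaster judged the cleavage at N1 to be the hard part, so it expected a late transition state.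

I fix my conventions before I walk the path. For the bonds, by bond order is meant the Wiberg bond order in the IAO basis, by charge the IAO charge. For the energies, the level is B3LYP-D3(BJ)/def2-SVP in the gas phase and the energies are given in electronic energy, unless something else is named; a barrier is counted from the complex of the two partners.

I take a point near the reactant end and look at how close C2 stands to C6, and whether N1 still holds on to C6. The calculation gives that at 25% of the stretch of the path in which the bonds change the electronic energy at B3LYP-D3(BJ)/def2-SVP in the gas phase is 37.6 kcal/mol above the complex of the two partners, with C2-C6 at 1.71 Å (bond order 0.67), C3-N1 at 2.61 Å (0.05), N1-C6 at 1.43 Å (1.03).

Which bond is the one to watch now? I keep my eye on the gap between C3 and N1. On the sequence: the blind forecast that C2-C6 would change before C3-N1 along the path holds: along the path C3-N1 lags behind C2-C6.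

Where is the top? The calculation places it clearly: the transition state comes at 54% of the stretch of the path in which the bonds change. On its position: the blind forecast that the transition state would be late does not hold: judged by how far the bond changes have come, the transition state is central.

I move on toward the product end. There I ask how N1 is shared between C3 and C6. The calculation gives that at 75% of the stretch of the path in which the bonds change the electronic energy at B3LYP-D3(BJ)/def2-SVP in the gas phase is 35.9 kcal/mol above the complex of the two partners, with C2-C6 at 1.52 Å (bond order 0.95), C3-N1 at 1.56 Å (0.85), N1-C6 at 1.63 Å (0.69).

The bond that breaks still needs its place in the sequence. According to the calculation, along the path C3-N1 changes before N1-C6.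

Is there a resting place anywhere between the two bond formations? On the shape of the path: the blind forecast that the path would run in two stages holds: the path runs in two stages through a single transition state, with no minimum between them.

Last question: how high is the climb? The calculation gives a barrier of 43.2 kcal/mol in electronic energy above the complex of the two partners at B3LYP-D3(BJ)/def2-SVP in the gas phase. With the second functional on the same geometry it gives a barrier of 44.6 kcal/mol in electronic energy above the complex of the two partners at ωB97M-V/def2-TZVP//B3LYP-D3(BJ)/def2-SVP in the gas phase. On the height: the blind forecast of 40.0 kcal/mol for the barrier in electronic energy above the complex of the two partners at B3LYP-D3(BJ)/def2-SVP in the gas phase came out 3.2 kcal/mol too low.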